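`C[N:7](C)C.C[CH:1](C)[Cl:2]`

N7-C1 has to be made and C1-Cl2 has to be broken in `C[N:7](C)C.C[CH:1](C)[Cl:2]>>C[N+:7](C)(C)[CH:1](C)C.[Cl-:2]`. As drawn, from left to right, this step is a Menshutkin reaction (an amine with an alkyl halide).

Take the left side of the drawing. The amine brings N7, which carries three methyl groups and no formal charge. The alkyl halide brings C1, its middle carbon, which carries two methyl groups, one hydrogen and Cl2. Neither partner bears a formal charge.

Now take the right side. N7 has four carbon neighbours and a formal positive charge, and C1 is one of those four. C1 keeps its two methyl groups and its hydrogen, with N7 in the place that Cl2 held. Cl2 stands alone with a formal negative charge. Two neutral molecules on the left become two ions on the right, `C[CH:1](C)[N+:7](C)(C)C` and `[Cl-]`. Every carbon of both partners ends up in the one cation. All the bonds to the methyl groups stay as drawn, which leaves C1 as the one carbon whose neighbours change.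

As a working chemist I want three things that the drawing cannot give me: where the top of the path lies, how high it stands, and in what order the two bonds move.

What follows is electronic energy at B3LYP-D3(BJ)/ma-def2-SVP (with p functions on hydrogen) in a conductor-like polarizable continuum model of acetonitrile wherever nothing else is named, with each barrier counted from the complex of the two partners; the geometries were optimised in that medium too. Throughout, the bond orders are of Wiberg's kind, in the IAO basis.

Go to C1, where both changing bonds meet, and read N7-C1 and C1-Cl2. 26% into the stretch of the path in which the bonds change, the electronic energy at B3LYP-D3(BJ)/ma-def2-SVP (with p functions on hydrogen) in a conductor-like polarizable continuum model of acetonitrile stands at 10.1 kcal/mol above the complex of the two partners; N7-C1 is 2.62 Å long (bond order 0.11), C1-Cl2 is 2.29 Å long (0.56).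

Where does the transition state lie? The transition state comes at 38% of the stretch of the path in which the bonds change. Is that an early or a late transition state? Judged by how far the bond changes have come, the transition state is early.

How high does it stand? The calculation gives an 11.2 kcal/mol barrier in electronic energy above the complex of the two partners at B3LYP-D3(BJ)/ma-def2-SVP (with p functions on hydrogen) in a conductor-like polarizable continuum model of acetonitrile. Beside it stands a 19.1 kcal/mol barrier in electronic energy above the complex of the two partners at ωB97M-V/def2-TZVP//B3LYP-D3(BJ)/ma-def2-SVP (with p functions on hydrogen) in a conductor-like polarizable continuum model of acetonitrile.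

Which of the two bonds has come further at that point? C1-Cl2 is further along than N7-C1 at the transition state.

Do N7-C1 and C1-Cl2 change together or one after the other? Along the path N7-C1 lags behind C1-Cl2.

Where on the stretch does each bond reach the midpoint of its change? C1-Cl2 is half changed at 34% of the stretch of the path in which the bonds change, and N7-C1 is half changed at 60% of that stretch.

The path runs in one stage.

Now N7 and Cl2, the atoms on either side of C1, are the ones to look at. 97% into the stretch of the path in which the bonds change, the electronic energy at B3LYP-D3(BJ)/ma-def2-SVP (with p functions on hydrogen) in a conductor-like polarizable continuum model of acetonitrile stands at 11.2 kcal/mol below the complex of the two partners; N7-C1 is 1.76 Å long (bond order 0.78), C1-Cl2 is 3.04 Å long (0.02).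

The point at 97% of that stretch is not the path's end: its energy stands 13.6 kcal/mol above the minimum at the product end of the path. The step comes with a reaction energy of -24.8 kcal/mol in electronic energy between the minima at the two ends of the path at B3LYP-D3(BJ)/ma-def2-SVP (with p functions on hydrogen) in a conductor-like polarizable continuum model of acetonitrile.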